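`c1n[cH:7][n:8][n:4][cH:3]1.c1cncc(C[C:9]#[CH:1])c1`

Find C3-C1 and C7-C9, the bonds you have to make, and C3-N4 and N8-C7, the bonds you have to break, in this reaction: `c1n[cH:7][n:8][n:4][cH:3]1.c1cncc(C[C:9]#[CH:1])c1>>c1cncc(C[c:9]2[cH:7]nc[cH:3][cH:1]2)c1.[N:4]#[N:8]`. The step drawn here, read from left to right, is a Diels-Alder reaction of a triazine or pyridazine with an alkyne in which dinitrogen leaves in the same kinetic step. From the saddle point the path followed at this level leads down to the aromatic ring and dinitrogen; at the bicyclic adduct's geometry, far below the saddle point, it crosses a nearly flat shelf, falling only a little, without stopping at a minimum: on this path cycloaddition and loss of dinitrogen are one step. Start with `c1[cH:3][n:4][n:8][cH:7]n1`, the triazine. Walk its six-membered ring and you meet C3, N4, N8, C7, an unlabelled nitrogen and an unlabelled carbon, which closes back onto C3. And its partner, `[CH:1]#[C:9]Cc1cccnc1`? That is a terminal alkyne: C1 and C9 share the triple bond, C1 carries a hydrogen, and C9 carries a methylene group. That group links the alkyne to a pyridine ring, at a ring carbon with one carbon between it and the ring nitrogen. What sits at the reacting atoms of the triazine? C3 and C7 each carry one hydrogen, and N4 and N8 carry none. Now look at the right-hand side. In `c1cncc(C[c:9]2[cH:1][cH:3]cn[cH:7]2)c1` you have two pyridine rings joined through one methylene group, each attached at a ring carbon of that same kind. The new ring consists of C1, C3, C7, C9 and the two unlabelled atoms of the triazine. You will find C1-C9, the triple bond of the alkyne, drawn there as a ring bond. What has become of N4 and N8? They are the two atoms of dinitrogen, `[N:4]#[N:8]`, in which N4-N8 is drawn as a triple bond, whereas the triazine has it as a ring bond. The geometries come from B3LYP-D3(BJ)/def2-SVP and stay the same at both levels; the comparison is of electronic energies in the gas phase; by reaction energy is meant the difference between the separate, relaxed molecules of the two sides. The reaction energy of this step is -96.3 kcal/mol at B3LYP/def2-SVP, -99.8 kcal/mol at B3LYP-D3(BJ)/def2-SVP: a shift of -3.5 kcal/mol. Within the class, over 296 counted steps, the median shift is -4.1 kcal/mol, with eight of ten between -5.8 kcal/mol and -3.1 kcal/mol; this step is among those counted and lies inside that span. With a further step of this class in hand, take 4.1 kcal/mol off the value at B3LYP/def2-SVP, and the result estimates that step's reaction energy at B3LYP-D3(BJ)/def2-SVP, allowing 1.7 kcal/mol, that span's farthest reach from its median; such a margin covers the move from one level to the other and says nothing of the error left at the second. Applied to this step, the rule turns -96.3 kcal/mol into -100.4 kcal/mol (less 4.1 kcal/mol), against -99.8 kcal/mol at B3LYP-D3(BJ)/def2-SVP, a gap of 0.6 kcal/mol, inside the margin; the rule aside, 3.5 kcal/mol separates the value at B3LYP/def2-SVP from the value at B3LYP-D3(BJ)/def2-SVP.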